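`CC(C)[N:9]=[N+:2]=[N-:5].CC/[CH:1]=[CH:7]/C=O`

What do I actually mean when I say "the barrier" of this step, given that several numbers get quoted for one saddle point?

Start with the molecules, before any energy. The azide carries an isopropyl group on its end nitrogen N9, N2 stands in the middle, and the other end nitrogen N5 bears no group at all. The alkene offers two carbons: C1 bears an ethyl group, and C7 bears the carbonyl group. Here is the step as drawn: `CC(C)[N:9]=[N+:2]=[N-:5].CC/[CH:1]=[CH:7]/C=O>>CC[C@H:1]1[N:5]=[N:2][N:9](C(C)C)[C@@H:7]1C=O`. The step drawn here, read from left to right, is a 1,3-dipolar cycloaddition of an azide to an alkene.

Read the drawing bond by bond. N9-C7 forms and N5-C1 forms, while C7-C1 drops to a single bond and N9-N2 drops to a single bond. C7 is joined to C1 and N2 links N9 to N5, so a ring of five atoms closes.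

One saddle point lies between the two ends of this path. How high is it? From where is its height counted? And what becomes of that height when another method is applied to the same structures?

We need a convention to begin with. The setting, unless another is named: electronic energy, ωB97M-V/def2-TZVP//B3LYP-D3(BJ)/def2-SVP, the gas phase, with a barrier measured from the separated molecules. With that convention the calculation gives a 19.0 kcal/mol barrier at ωB97M-V/def2-TZVP//B3LYP-D3(BJ)/def2-SVP in the gas phase, in electronic energy, above the separated molecules.

The two molecules can also settle into a complex, and that complex is the minimum at the reactant end of the path. This minimum is a starting point of its own. The same saddle point then carries a 23.3 kcal/mol barrier at ωB97M-V/def2-TZVP//B3LYP-D3(BJ)/def2-SVP in the gas phase, in electronic energy, above the complex of the two partners.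

The two zeros also have a gap that can be stated directly. Counted from the complex of the two partners the barrier in electronic energy at B3LYP-D3(BJ)/def2-SVP in the gas phase is 6.8 kcal/mol higher than counted from the separated molecules. Keep basis-set superposition in mind: with a double-zeta basis, partners that sit close use each other's basis functions, so the complex and the saddle point both come out a few kcal/mol too low relative to the separated molecules.

Now hold the structures still and change only the method. This is a separate way for one saddle point to collect several numbers. Level after level on the same structures (the saddle point and the minima on both sides, from B3LYP-D3(BJ)/def2-SVP), the barrier in electronic energy above the separated molecules in the gas phase reads 12.7 kcal/mol at B3LYP-D3(BJ)/def2-SVP, 19.6 kcal/mol at B3LYP/6-31G(d), 15.8 kcal/mol at M06-2X/6-31G(d) and 19.0 kcal/mol at ωB97M-V/def2-TZVP.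

Two of those readings also come as offsets. With B3LYP-D3(BJ)/def2-SVP as the reference, B3LYP/6-31G(d)//B3LYP-D3(BJ)/def2-SVP gives a barrier, counted from the separated molecules, that is 6.9 kcal/mol higher, in electronic energy in the gas phase. Beside it stands the other offset: with B3LYP-D3(BJ)/def2-SVP as the reference, M06-2X/6-31G(d)//B3LYP-D3(BJ)/def2-SVP gives a barrier, counted from the separated molecules, that is 3.1 kcal/mol higher, in electronic energy in the gas phase.

Where does the step lead, once the ring has closed? The step shows a -23.2 kcal/mol reaction energy at ωB97M-V/def2-TZVP//B3LYP-D3(BJ)/def2-SVP in the gas phase, in electronic energy, between the minima at the two ends of the path. The step also has a -17.1 kcal/mol reaction energy at B3LYP-D3(BJ)/def2-SVP in the gas phase, in electronic energy, between the minima at the two ends of the path.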